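Let's begin at the reactant end of the path, with the two molecules as drawn: `C[c:7]1nc[cH:8][n:3][n:2]1.CC(C)[C:6]#[CH:5]>>CC(C)[c:6]1[cH:8]cn[c:7](C)[cH:5]1.[N:3]#[N:2]`. The step drawn here, read from left to right, is a Diels-Alder reaction of a triazine or pyridazine with an alkyne in which dinitrogen leaves in the same kinetic step. From the saddle point the path followed at this level leads down to the aromatic ring and dinitrogen and passes the bicyclic adduct's geometry without stopping at a minimum.

Now read the structures, atom by atom, with me. One molecule, `C[c:7]1nc[cH:8][n:3][n:2]1`, is a six-membered ring of three nitrogens and three carbons. C7 carries the methyl group and is bonded to N2. N2 is bonded to N3, and N3 to C8, which carries a hydrogen. The other molecule, `[CH:5]#[C:6]C(C)C`, is an alkyne: C5 carries the hydrogen, C6 carries the isopropyl group, and the triple bond joins the two.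

What must happen to get to the right-hand side? You can count it off the drawing. Two bonds form, C7-C5 and C8-C6, and each joins a ring carbon to an alkyne carbon. Two bonds break, C7-N2 and N3-C8. That frees N2 and N3 as dinitrogen, `N#N`, and leaves a new six-membered ring with one nitrogen, `Cc1cc(C(C)C)ccn1`. The drawing leaves open how these bonds change and at what cost.

Two conventions for what comes next. Here the level is B3LYP-D3(BJ)/def2-SVP in the gas phase, energies are told in electronic energy and a barrier is measured from the complex of the two partners, save where something else is named. In the same spirit, by bond order is meant the Wiberg bond order in the IAO basis, by charge the IAO charge.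

Keep your eyes on C7, C8, N2 and N3 as you walk the path: 1% into the stretch of the path in which the bonds change, the electronic energy at B3LYP-D3(BJ)/def2-SVP in the gas phase stands at 19.5 kcal/mol above the complex of the two partners; C7-C5 is 2.45 Å long (bond order 0.10), C8-C6 is 2.51 Å long (0.09), C7-N2 is 1.35 Å long (1.36), N3-C8 is 1.34 Å long (1.42).

Where does the transition state lie? 16% of the stretch of the path in which the bonds change lies before the transition state. How high does it stand? The climb comes out as a barrier of 27.3 kcal/mol above the complex of the two partners, in electronic energy at B3LYP-D3(BJ)/def2-SVP in the gas phase. Beside that figure goes a barrier of 28.7 kcal/mol above the complex of the two partners, in electronic energy at ωB97M-V/def2-TZVP//B3LYP-D3(BJ)/def2-SVP in the gas phase.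

How far have the four bonds moved at that saddle point? The four forming and breaking bonds have made 20% of their change in bond order at the transition state, on average: by that measure (under 40% early, over 60% late) it is early; where it lies on the way, in per cent of the stretch, is another measure. Which of the two new bonds has come further there? C7-C5 and C8-C6 are about equally far along at the transition state. And the two ring bonds that must break? C7-N2 and N3-C8 are about equally far along at the transition state.

Do C7-C5 and C8-C6 change one after the other, or jointly, along the path? Along the path C7-C5 and C8-C6 change together. And how do the ring bonds to N2 and N3 stand against C7-C5? Along the path C7-N2 lags behind C7-C5, and along the path N3-C8 lags behind C7-C5. Where in the stretch does the change at C7 fall? C7-C5 is half changed at 27% of the stretch of the path in which the bonds change, and C7-N2 is half changed at 67% of that stretch. The path runs in two stages through a single transition state, with no minimum between them.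

Now turn to C7 and C8 once more, each with its two changing bonds: 51% into the stretch of the path in which the bonds change, the electronic energy at B3LYP-D3(BJ)/def2-SVP in the gas phase stands at 18.6 kcal/mol below the complex of the two partners; C7-C5 is 1.52 Å long (bond order 1.00), C8-C6 is 1.51 Å long (1.00), C7-N2 is 1.60 Å long (0.82), N3-C8 is 1.57 Å long (0.85).

From the point at 51% of that stretch the energy has 74.0 kcal/mol yet to fall to the minimum at the product end of the path. The calculation finds a reaction energy of -92.6 kcal/mol between the minima at the two ends of the path, in electronic energy at B3LYP-D3(BJ)/def2-SVP in the gas phase.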